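I start with the drawing: `F[C:4]Cl.c1ccc([SiH3:3])cc1>>F[C@@H:4](Cl)[SiH2:3]c1ccccc1`. C4 carries a fluorine and a chlorine and no third group. Si3 carries a phenyl ring and three hydrogens, and H3 is one of those three. In the product C4 holds four different groups: fluorine, chlorine, the former H3 and the silyl group. Three bonds are involved. C4-Si3 forms. C4-H3 forms. Si3-H3 breaks.

The step drawn here, read from left to right, is an insertion of a singlet carbene into the Si-H bond of a hydrosilane.

Now my questions. How high is the saddle point? Which number do I mean by the barrier? What happens to it with another kind of energy, and with another level?

I fix my convention now: unless the sentence names something else, read every energy as electronic energy at ωB97M-V/def2-TZVP on geometries from B3LYP-D3(BJ)/def2-SVP in the gas phase and every barrier as measured from the complex of the two partners. My anchor is an 8.2 kcal/mol barrier at ωB97M-V/def2-TZVP//B3LYP-D3(BJ)/def2-SVP in the gas phase, in electronic energy, above the complex of the two partners.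

I go through the kinds of energy one at a time. Zero-point energy comes in now. The calculation finds an 8.5 kcal/mol barrier at ωB97M-V/def2-TZVP//B3LYP-D3(BJ)/def2-SVP in the gas phase, in electronic energy with zero-point energy, above the complex of the two partners. The barrier, counted from the complex of the two partners, moves by 0.3 kcal/mol when electronic energy with zero-point energy takes the place of electronic energy at B3LYP-D3(BJ)/def2-SVP in the gas phase: the two values count as about the same.

The enthalpy of activation is the difference in enthalpy between the saddle point and the complex it starts from, with zero-point and thermal terms included on both sides. I read a 7.4 kcal/mol barrier at ωB97M-V/def2-TZVP//B3LYP-D3(BJ)/def2-SVP in the gas phase, in enthalpy, above the complex of the two partners. The barrier, counted from the complex of the two partners, moves by 0.8 kcal/mol when enthalpy takes the place of electronic energy at B3LYP-D3(BJ)/def2-SVP in the gas phase: the two values count as about the same.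

On to free energy. I write down a 10.5 kcal/mol barrier at ωB97M-V/def2-TZVP//B3LYP-D3(BJ)/def2-SVP in the gas phase, in free energy (harmonic, 1 atm), above the complex of the two partners. The barrier, counted from the complex of the two partners, rises by 2.3 kcal/mol when free energy (harmonic, 1 atm) takes the place of electronic energy at B3LYP-D3(BJ)/def2-SVP in the gas phase.

I change the treatment of the low modes. That gives a 9.8 kcal/mol barrier at ωB97M-V/def2-TZVP//B3LYP-D3(BJ)/def2-SVP in the gas phase, in free energy (low modes after Grimme, 1 atm), above the complex of the two partners. The barrier, counted from the complex of the two partners, rises by 1.6 kcal/mol when free energy (low modes after Grimme, 1 atm) takes the place of electronic energy at B3LYP-D3(BJ)/def2-SVP in the gas phase.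

The standard state is the last switch. With the harmonic treatment I have a 10.5 kcal/mol barrier at ωB97M-V/def2-TZVP//B3LYP-D3(BJ)/def2-SVP in the gas phase, in free energy (harmonic, 1 M), above the complex of the two partners. With the low modes after Grimme I have a 9.8 kcal/mol barrier at ωB97M-V/def2-TZVP//B3LYP-D3(BJ)/def2-SVP in the gas phase, in free energy (low modes after Grimme, 1 M), above the complex of the two partners.

That settles the kinds of energy, so I turn to the levels. What does each one give on the same structures? Keeping the structures of the saddle point and of the minima on both sides as B3LYP-D3(BJ)/def2-SVP gave them, the barrier in electronic energy above the complex of the two partners in the gas phase is 8.0 kcal/mol at B3LYP-D3(BJ)/def2-SVP, 7.6 kcal/mol at M06-2X/def2-TZVP, 3.3 kcal/mol at PBE0-D3(BJ)/def2-TZVP and 8.2 kcal/mol at ωB97M-V/def2-TZVP.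

I compare each against the level that built the geometries. Set against B3LYP-D3(BJ)/def2-SVP, M06-2X/def2-TZVP//B3LYP-D3(BJ)/def2-SVP moves the barrier, counted from the complex of the two partners, by 0.4 kcal/mol: the two values count as about the same; both barriers are in electronic energy in the gas phase. Set against B3LYP-D3(BJ)/def2-SVP, PBE0-D3(BJ)/def2-TZVP//B3LYP-D3(BJ)/def2-SVP lowers the barrier, counted from the complex of the two partners, by 4.7 kcal/mol; both barriers are in electronic energy in the gas phase.

Last, where the step leads.

The step has a -65.6 kcal/mol reaction energy at B3LYP-D3(BJ)/def2-SVP in the gas phase, in electronic energy, between the minima at the two ends of the path.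

The path shows a -64.9 kcal/mol reaction energy at ωB97M-V/def2-TZVP//B3LYP-D3(BJ)/def2-SVP in the gas phase, in electronic energy, between the minima at the two ends of the path.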